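Which bonds have to be made and which broken in `CC(=O)[N-:1]/[N+:5](C)=[N:3]/C.C[C:7]([N+](=O)[O-])=[CH2:4]>>CC(=O)[N:1]1[N:5](C)[N:3](C)[CH2:4][C@@:7]1(C)[N+](=O)[O-]`: are N3-C4 and N1-C7 the new ones, and what happens to the rest of the chain and the alkene?

As drawn, from left to right, this step is a 1,3-dipolar cycloaddition of an azimine to an alkene.

Yes, N3-C4 and N1-C7 are the two new bonds, and no drawn bond breaks outright. N3-N5 drops to a single bond, and C4-C7 drops to a single bond.

Let us take the molecules one at a time. The azimine `C/[N:3]=[N+:5](\C)[N-:1]C(C)=O` is an open chain of three nitrogens, N1, N5 and N3. N1 carries the formal negative charge and an acetyl group, N5 carries the formal positive charge and a methyl group, and N3 carries a methyl group. In the alkene `[CH2:4]=[C:7](C)[N+](=O)[O-]`, C4 is the methylene end, and C7 bears a methyl group and the nitro group.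

On the right stands `CC(=O)[N:1]1[N:5](C)[N:3](C)[CH2:4][C@@:7]1(C)[N+](=O)[O-]`, a saturated ring of five atoms: N1, N5, N3, C4 and C7. The formal charges on N1 and N5 are gone. N3 now has three single bonds, to N5, C4 and its methyl group. C7 now carries N1, C4, the methyl group and the nitro group, and it is drawn with a defined configuration.

All energies are electronic energies in the gas phase; both levels are run on one set of geometries, from B3LYP-D3(BJ)/def2-SVP; a reaction energy is the difference between the separate, relaxed molecules of the two sides.

At B3LYP-D3(BJ)/def2-SVP this step's reaction energy is -48.9 kcal/mol; at B3LYP-D3(BJ)/def2-TZVP it is -37.7 kcal/mol: a shift of +11.2 kcal/mol.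

Among the 232 steps counted for this class, the same change of level shifts the reaction energy by +10.0 kcal/mol in the median, by +8.5 kcal/mol to +11.5 kcal/mol in eight of ten; this step, one of those counted, lies inside that span.

On a further step of the class, add 10.0 kcal/mol to the value at B3LYP-D3(BJ)/def2-SVP, and the result estimates its reaction energy at B3LYP-D3(BJ)/def2-TZVP, usually to within 1.5 kcal/mol, as far as that span reaches from the median; what the margin covers is the shift's spread among the counted steps, not the error of either level.

Applied to this step, the rule turns -48.9 kcal/mol into -38.9 kcal/mol (plus 10.0 kcal/mol), where B3LYP-D3(BJ)/def2-TZVP gives -37.7 kcal/mol, a gap of 1.2 kcal/mol, inside the margin.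

How often such an estimate holds was counted on some computed cases of the class; for further cases it may hold less often.

With the geometries unchanged, a better level, ωB97M-V/def2-TZVP, gives this step a reaction energy of -50.2 kcal/mol.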